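I start from the drawn structures.

`O=C(c1ccc(-[c:3]2[n:10][n:6][c:7](C)[n:9][n:11]2)cc1)Nc1nnc(-c2ccc(Cl)cc2Cl)[nH]1.CO[CH:5]=[CH2:8]>>c1(ccc(cc1)[C@@:3]12[N:11]=[N:9][C@@:7]([N:6]=[N:10]2)(C)[C@@H:5](OC)[CH2:8]1)C(Nc1[nH]c(-c2c(cc(Cl)cc2)Cl)nn1)=O`

I read the left side. The substrate has a central ring of four nitrogens and two carbons. C3 carries the aryl ring with the amide. C7 carries a methyl group. In the methyl vinyl ether, C5 carries the methoxy group and C8 is the methylene end.

Now the right side. C3-C8 is a new bond. C7-C5 is a new bond. C8-C5 turns into a single bond. N10-C3, C3-N11, C7-N6 and C7-N9 each drop to a single bond. N6-N10 and N11-N9 each rise to a double bond.

Read left to right, the step is a cycloaddition of an alkene to a tetrazine, as far as the bicycle that still holds nitrogen.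

Before any number, I take the forecast. The forecaster was given the structures, the changing bonds, the method and the questions, and no number. The forecaster reasoned that the methoxy group would push electron density onto C8. It expected bonding to run ahead at C3-C8. The forecaster thought that the aryl group on C3 would help to spread the developing charge in the ring. The forecaster argued that C7-C5 would come more slowly. It expected substitution at both C5 and C7 to hold that bond back. It guessed a length for each bond at the saddle point, with C7-C5 clearly the longer.

Then the barrier. The forecaster reasoned that only modest distortion would be needed. It thought that the acceptor orbital of the ring would interact strongly with the donor orbital of the alkene. It expected the methoxy group to activate the alkene. It judged that pyramidalizing the ring carbons would still cost energy. It concluded with one figure for the barrier.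

Now I turn to the calculation.

The origin of both geometries and energies is OrbMol v2 (a neural network potential). The potential stands in for ωB97M-V with def2-TZVPD. Geometries and energies both carry a correction from a small network taught on related steps at the potential's target DFT level.

I fix the terms: numbers mean gas-phase electronic energy, counted from the separate molecules.

I take the height. The climb comes out as an activation barrier of 15.3 kcal/mol. The path started from one initial conformer.

The blind forecast of 11.0 kcal/mol for the barrier came out 4.3 kcal/mol too low.

The step as drawn comes with an energy change of -16.9 kcal/mol, between the isolated, relaxed molecules of both sides.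

Next I look at the bonds. Here Wiberg bond orders and charges are from GFN2-xTB.

The alkene carbons show a bond order of 1.43 for C8-C5 at the transition state. Around the aryl-bearing carbon I read a bond order of 1.17 for N10-C3 and a bond order of 1.18 for C3-N11. Around the methyl-bearing carbon I read a bond order of 1.24 for C7-N6 and a bond order of 1.24 for C7-N9. The nitrogen pairs show a bond order of 1.56 for N6-N10 and a bond order of 1.54 for N11-N9. The new bonds show a bond order of 0.41 for C3-C8 and a bond order of 0.26 for C7-C5.

I want a yardstick for the lengths. In the product I find C3-C8 of length 1.55 Å at the path's product end and C7-C5 at 1.56 Å at the path's end.

Now the saddle point itself. On the aryl side the structure has a C3-C8 length of 2.00 Å at the transition state.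

The guess of 2.05 Å for C3-C8 was 0.05 Å too long.

On the methyl side it has a C7-C5 distance of 2.20 Å at the transition state.

The forecast of 2.50 Å for C7-C5 was 0.30 Å too long.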